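What has to happen to the bonds in `ClC(Cl)(Cl)[C:3](=[NH:9])[O:2][CH2:5]/[CH:4]=[CH:1]/c1ccccc1>>ClC(Cl)(Cl)[C:3]([NH:9][C@H:1](c1ccccc1)[CH:4]=[CH2:5])=[O:2]`, and how high is the barrier of this step?

N9-C1 has to be made and O2-C5 has to be broken: these two bonds appear and vanish outright, and four others change their order. The step drawn here, read from left to right, is a [3,3]-sigmatropic rearrangement of an allylic imidate to an amide (the Overman type).

Read the left-hand molecule outward from C3. C3 carries a trichloromethyl group, a double bond to N9 and a single bond to O2. N9 bears one hydrogen and has no other neighbour besides C3. O2 links C3 to C5, a methylene carbon. C5 is joined to C4, and C4 carries a double bond to C1, with one hydrogen on each of these two carbons. C1 bears the phenyl ring, and across that double bond the phenyl ring and C5 stand trans as drawn.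

The chain therefore runs N9, C3, O2, C5, C4, C1. N9-C1 forms between its two ends, and O2-C5 breaks in its middle. At the saddle point these six reacting atoms form a ring, in a chair shape. C3-O2 rises to a double bond, and N9-C3 drops to a single bond. C5-C4 rises to a double bond, and C4-C1 drops to a single bond.

What is new in the product is an amide and a terminal vinyl group. C3 now bears O2 as its carbonyl oxygen, N9 bears C3, C1 and one hydrogen, and C1 is a stereocentre carrying N9, the phenyl ring, one hydrogen and C4.

Counted from the reactant at its lowest located minimum: electronic energies, gas phase, geometries from B3LYP-D3(BJ)/def2-SVP throughout. This step's barrier reads 34.1 kcal/mol at B3LYP/def2-SVP and 29.0 kcal/mol at B3LYP-D3(BJ)/def2-SVP, a move by -5.1 kcal/mol. The class's own record, 85 steps computed alike: a median move of -3.4 kcal/mol, eight of ten from -5.6 kcal/mol to -2.1 kcal/mol: this step lies inside that span. A next step of this class computed alike: its barrier at B3LYP/def2-SVP plus the class's median, give or take 2.2 kcal/mol, is what to expect at B3LYP-D3(BJ)/def2-SVP: it held in eight of ten or more of these steps. On this step itself 34.1 kcal/mol with the median added gives 30.7 kcal/mol, 1.7 kcal/mol from the 29.0 kcal/mol at B3LYP-D3(BJ)/def2-SVP: within that allowance.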